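On seeing `C/[CH:5]=[CH:3]/[CH:6]=[C:9]=[N:8]N` and its cyclised form `C[CH:5]1[CH:3]=[CH:6][C-:9]=[N+:8]1N`, the forecaster thought of a ring closure along a conjugated chain. As drawn, C5 carries the methyl group and is doubly bonded to C3. C3 is joined to C6, C6 to the cumulated carbon C9, and C9 to N8, which bears the amino group. The bond C5-N8 forms, so a ring closes. In the drawn product N8 has a formal positive charge and C9 a formal negative charge. The forecaster pictured the lone pair on nitrogen as the attacking end of the chain. It reasoned that the amino group should help the nitrogen in that role. The forecaster assumed that the chain would have to fold before the two ends could meet, and that this would cost some energy. It expected further cost from the cumulated unit giving up its conjugation. The forecaster argued that separated charges should find scant stabilisation without a surrounding medium, so that the closure would bring no gain in energy. The forecaster concluded that the saddle point should therefore lie toward the product side, with the new bond already short and the ring largely made. Combining these costs, the forecaster expected a barrier of middling height.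

The geometry of the saddle point comes first. In the optimised structure the reacting atoms form a ring of five atoms, and the path runs in one stage. The closing contact appears as a C5-N8 distance of 2.08 Å at the transition state, set against a C5-N8 distance of 1.48 Å at the product end of the path. On this length, the blind forecast of 2.05 Å for C5-N8 at the transition state came out 0.03 Å too short, which counts as a hit.

The next question is how far the electrons have moved at that geometry. A convention is needed here: bond orders are Wiberg bond orders in the IAO basis and charges are IAO charges, at B3LYP-D3(BJ)/def2-SVP. The new contact is found as C5-N8 with a bond order of 0.40 at the transition state. Around the chain the analysis has C3-C5 with a bond order of 1.33, C6-C3 with a bond order of 1.54 and C6-C9 with a bond order of 1.34. The cumulated end shows N8-C9 with a bond order of 1.75. The charges at the two closing atoms can be read in pairs. The calculation assigns C5 with a charge of -0.13 e at the reactant end of the path and C5 with a charge of -0.09 e at the transition state. For the nitrogen it has N8 with a charge of -0.13 e at the reactant end of the path and N8 with a charge of -0.05 e at the transition state. Expressed as progress, C5-N8 has made 41% of its change in bond order. Regarding the position of the saddle point along the path, the blind forecast that the transition state would be late does not hold: this is a central transition state.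

The energies remain. For these, barriers are counted from the minimum at the reactant end of the path; unless something else is named they are given in electronic energy, in the gas phase, at M06-2X/def2-TZVP//B3LYP-D3(BJ)/def2-SVP. The closure comes with an 8.7 kcal/mol reaction energy in electronic energy between the minima at the two ends of the path at M06-2X/def2-TZVP//B3LYP-D3(BJ)/def2-SVP in the gas phase. The height of the saddle point was evaluated with three functionals on one geometry. One of them yields a barrier in electronic energy above the minimum at the reactant end of the path at B3LYP-D3(BJ)/def2-SVP in the gas phase that comes to 34.4 kcal/mol. A second yields a barrier in electronic energy above the minimum at the reactant end of the path at ωB97M-V/def2-TZVP//B3LYP-D3(BJ)/def2-SVP in the gas phase that comes to 36.1 kcal/mol. The third functional leads to a barrier in electronic energy above the minimum at the reactant end of the path at M06-2X/def2-TZVP//B3LYP-D3(BJ)/def2-SVP in the gas phase that comes to 38.9 kcal/mol. The blind forecast of 25.0 kcal/mol for the barrier in electronic energy above the minimum at the reactant end of the path at M06-2X/def2-TZVP//B3LYP-D3(BJ)/def2-SVP in the gas phase came out 13.9 kcal/mol too low.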